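Take a look at this reaction and at the groups on its reacting atoms: `Fc1cc(F)cc([C:6]([CH:10]=[C:7]=[O:2])=[O:3])c1.C[C:4]#[CH:8]>>C[c:4]1[c:7](=[O:2])[cH:10][c:6](-c2cc(F)cc(F)c2)[o:3][cH:8]1`. As drawn, from left to right, this step is a [4+2] cycloaddition of an alpha-oxoketene with an alkyne to a 4H-pyran-4-one.

On the left you have two molecules. What sits next to C6? A phenyl ring with two fluorine atoms, both meta to the point of attachment, and C6 itself carries O3 as a carbonyl oxygen. C6 is also bonded to C10, which bears one hydrogen and is double-bonded to C7, and C7 ends in O2. The partner is propyne: C4 carries the methyl group, C8 carries a hydrogen, and a triple bond joins them. Which atoms meet? Two bonds form. O3-C8 is a new bond between the carbonyl oxygen and the alkyne carbon with the hydrogen. C7-C4 is the other new bond, between the carbon bearing O2 and the alkyne carbon with the methyl group. What of the bonds in between? C6-C10 rises to a double bond. O3-C6 drops to a single bond, and C10-C7 drops to a single bond as well. C8-C4, triple in the alkyne, is drawn double in the product. The six-membered ring of the product runs through C4, C7, C10, C6, O3 and C8.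

Barriers are heights above the separated molecules; the barriers told here are electronic energies, all at B3LYP-D3(BJ)/def2-SVP; the structures are the gas-phase ones throughout, and a solvent model is laid on them in single-point calculations. The barrier of this step is 16.1 kcal/mol in the gas phase, 17.9 kcal/mol in a conductor-like polarizable continuum model of toluene: a change of +1.8 kcal/mol. Across the 277 steps counted in this class, the shift of the barrier has +1.4 kcal/mol as its median and +0.8 kcal/mol to +1.8 kcal/mol as the span of eight in ten; this step belongs to those counted and lies at the upper edge of that span. Turning to a further step of this class, add 1.4 kcal/mol to the value in the gas phase, and the result estimates that step's barrier in the conductor-like model of toluene; that estimate has a margin of 0.6 kcal/mol, the farthest that the span runs from its median; that margin is on the change of medium alone. Worked through for this step, 16.1 kcal/mol plus 1.4 kcal/mol equals 17.5 kcal/mol, beside 17.9 kcal/mol computed in the conductor-like model of toluene; the two lie 0.4 kcal/mol apart, inside the margin; the barrier in the gas phase, left as it is, lies 1.8 kcal/mol from the value computed in the conductor-like model of toluene. This step's gas-phase barrier is better taken from ωB97M-V/def2-TZVP, which on the same geometries gives 24.3 kcal/mol.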